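A: We begin at the reactant end of the path, with the reaction as drawn: `N#Cc1cccc([S@@:1]([CH2:7][CH:6]=[CH2:9])=[O:4])c1>>N#Cc1cccc([S:1][O:4][CH2:9][CH:6]=[CH2:7])c1`.

B: What does the left side hold?

A: S1 carries O4, a benzene ring with a cyano group in the meta position, and an allyl chain that runs from C7 through C6 to C9. The double bond of that chain is C9-C6, and C9 is its terminal carbon. The left side also marks S1 as a stereocentre.

B: And the right side?

A: O4 now stands between S1 and C9, and the double bond of the chain is C6-C7. S1 keeps the benzene ring and has O4 as its other neighbour. The benzene ring and the cyano group are drawn alike on both sides.

B: Which bonds must change, then?

A: C9-O4 forms and C7-S1 breaks. C9-C6 drops to a single bond, C6-C7 rises to a double bond, and S1-O4 drops to a single bond. S1, O4, C9, C6 and C7 are the reacting atoms, and at the transition state they form a ring of five atoms.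

A: As drawn, from left to right, this step is a [2,3]-sigmatropic rearrangement of an allylic sulfoxide or selenoxide (the Mislow-Evans type).

B: C7 is bonded to S1 on the left and C9 is bonded to O4 on the right. Where does the transition state lie?

A: The transition state comes at 51% of the stretch of the path in which the bonds change. The level is B3LYP-D3(BJ)/def2-SVP in the gas phase, the energies are given in electronic energy and a barrier is counted from the minimum at the reactant end of the path, unless something else is named. By bond order is meant the Wiberg bond order in the IAO basis, by charge the IAO charge. Watch the pair C9 and O4 and the pair C7 and S1: 50% of the way along the stretch of the path in which the bonds change, the electronic energy at B3LYP-D3(BJ)/def2-SVP in the gas phase lies 11.2 kcal/mol above the minimum at the reactant end of the path; C9-O4 measures 2.14 Å (bond order 0.32), C7-S1 measures 2.47 Å (0.34).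

B: How high is the climb to the transition state?

A: The calculation gives an 11.2 kcal/mol barrier above the minimum at the reactant end of the path, in electronic energy at B3LYP-D3(BJ)/def2-SVP in the gas phase. Beside it stands a 23.4 kcal/mol barrier above the minimum at the reactant end of the path, in electronic energy at ωB97M-V/def2-TZVP//B3LYP-D3(BJ)/def2-SVP in the gas phase.

B: Do C9-O4 and C7-S1 change together or one after the other?

A: Along the path C9-O4 lags behind C7-S1. C7-S1 is half changed at 43% of the stretch of the path in which the bonds change, and C9-O4 is half changed at 64% of that stretch.

B: How far have C9-O4 and C7-S1 changed, on average, at the transition state?

A: At the transition state the two forming and breaking bonds stand, on average, at 46% of their change in bond order; under 40% counts as early and over 60% as late, so it is central; the per cent of the stretch measures something else, the place on the way. The path has a single stage.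

B: Where do C9-O4 and C7-S1 stand further along the path?

A: 74% of the way along the stretch of the path in which the bonds change, the electronic energy at B3LYP-D3(BJ)/def2-SVP in the gas phase lies 7.6 kcal/mol above the minimum at the reactant end of the path; C9-O4 measures 1.81 Å (bond order 0.61), C7-S1 measures 2.67 Å (0.15). At 74% of that stretch the path is not yet at its end: the energy there lies 17.9 kcal/mol above the minimum at the product end of the path. The step has a reaction energy that comes to -10.3 kcal/mol between the minima at the two ends of the path, in electronic energy at B3LYP-D3(BJ)/def2-SVP in the gas phase. A basis as small as def2-SVP describes oxidised sulfur poorly. With the geometries unchanged, a better level, ωB97M-V/def2-TZVP, gives this step a reaction energy of -0.4 kcal/mol. By experiment, the equilibrium between an allylic sulfoxide and its sulfenate usually lies on the side of the sulfoxide.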